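Bonds to make in `Clc1cccc([N:1]=[N+:7]=[N-:6])c1.O=C1OC[CH:9]=[CH:2]1>>O=C1OC[C@@H:9]2[N:6]=[N:7][N:1](c3cccc(Cl)c3)[C@H:2]12`: N1-C2 and N6-C9. Nothing is drawn as breaking outright. C2-C9 drops to a single bond, and N1-N7 drops to a single bond. As drawn, from left to right, this step is a 1,3-dipolar cycloaddition of an azide to an alkene.

Reading the drawing: N1 carries the chlorophenyl ring, N7 is the middle nitrogen, and N6 is the free end of the azide chain. C2 is the alkene carbon next to the carbonyl carbon, and C9 is the one next to the ring methylene. So N1 ends up on C2 and N6 on C9, and a new five-membered ring of N1, N7, N6, C9 and C2 stands fused to the original ring.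

The saddle point and the minima on both sides were optimised at B3LYP-D3(BJ)/def2-SVP; every other level here is a single point on those geometries. How high is the barrier to closing this ring? How far does that number differ from level to level on these same structures? And what does the energy of the whole step come to at each level?

Energies are given in electronic energy at B3LYP-D3(BJ)/def2-SVP in the gas phase and a barrier is counted from the separated molecules, unless something else is named.

Shifts go down in my notes ahead of the barriers, starting from the base level. For the correction term on its own, at B3LYP-D3(BJ)/def2-SVP, in electronic energy, the D3(BJ) dispersion term lowers the barrier, counted from the separated molecules, by 7.5 kcal/mol. On the basis-set side, going from B3LYP-D3(BJ)/def2-SVP to B3LYP-D3(BJ)/def2-TZVP//B3LYP-D3(BJ)/def2-SVP, in electronic energy in the gas phase, raises the barrier, counted from the separated molecules, by 5.0 kcal/mol. With a change of method on the same basis set, going from B3LYP-D3(BJ)/def2-SVP to ωB97X-D/def2-SVP//B3LYP-D3(BJ)/def2-SVP, in electronic energy in the gas phase, raises the barrier, counted from the separated molecules, by 4.1 kcal/mol. Changing the basis set on that second method as well, going from B3LYP-D3(BJ)/def2-SVP to ωB97X-D/6-311+G(d,p)//B3LYP-D3(BJ)/def2-SVP, in electronic energy in the gas phase, raises the barrier, counted from the separated molecules, by 6.2 kcal/mol. The remaining level brings a third method: going from B3LYP-D3(BJ)/def2-SVP to M06-2X/def2-TZVP//B3LYP-D3(BJ)/def2-SVP, in electronic energy in the gas phase, raises the barrier, counted from the separated molecules, by 9.8 kcal/mol.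

Now the barriers themselves, in the same order. The calculation's base value is a 12.3 kcal/mol barrier at B3LYP-D3(BJ)/def2-SVP in the gas phase, in electronic energy, above the separated molecules. The bare version of that level has a 19.8 kcal/mol barrier at B3LYP/def2-SVP//B3LYP-D3(BJ)/def2-SVP in the gas phase, in electronic energy, above the separated molecules. The basis-set change brings a 17.3 kcal/mol barrier at B3LYP-D3(BJ)/def2-TZVP//B3LYP-D3(BJ)/def2-SVP in the gas phase, in electronic energy, above the separated molecules. The second method on the same basis set comes to a 16.4 kcal/mol barrier at ωB97X-D/def2-SVP//B3LYP-D3(BJ)/def2-SVP in the gas phase, in electronic energy, above the separated molecules. That method on its other basis set has an 18.5 kcal/mol barrier at ωB97X-D/6-311+G(d,p)//B3LYP-D3(BJ)/def2-SVP in the gas phase, in electronic energy, above the separated molecules. The third method brings a 22.1 kcal/mol barrier at M06-2X/def2-TZVP//B3LYP-D3(BJ)/def2-SVP in the gas phase, in electronic energy, above the separated molecules.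

Now the other end of the path, level by level in that order. The base level has a reaction energy of -24.0 kcal/mol at B3LYP-D3(BJ)/def2-SVP in the gas phase, in electronic energy, between the separate, relaxed molecules of the two sides, and its bare version has a reaction energy of -16.5 kcal/mol at B3LYP/def2-SVP//B3LYP-D3(BJ)/def2-SVP in the gas phase, in electronic energy, between the separate, relaxed molecules of the two sides. The basis-set change brings a reaction energy of -16.5 kcal/mol at B3LYP-D3(BJ)/def2-TZVP//B3LYP-D3(BJ)/def2-SVP in the gas phase, in electronic energy, between the separate, relaxed molecules of the two sides. The second method has a reaction energy of -30.4 kcal/mol at ωB97X-D/def2-SVP//B3LYP-D3(BJ)/def2-SVP in the gas phase, in electronic energy, between the separate, relaxed molecules of the two sides on one basis set and a reaction energy of -26.2 kcal/mol at ωB97X-D/6-311+G(d,p)//B3LYP-D3(BJ)/def2-SVP in the gas phase, in electronic energy, between the separate, relaxed molecules of the two sides on the other. The third method closes these notes with a reaction energy of -22.0 kcal/mol at M06-2X/def2-TZVP//B3LYP-D3(BJ)/def2-SVP in the gas phase, in electronic energy, between the separate, relaxed molecules of the two sides.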